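`[H]/N=[CH:8]\[N:4](O)/[C:6](N)=[CH:7]\O`

A: Four atoms carry the change: N4, C6, C7 and C8. At the saddle point they form a ring of four atoms.

B: Show me the step as drawn.

A: The reactant is `[H]/N=[CH:8]\[N:4](O)/[C:6](N)=[CH:7]\O`. N4 bears a hydroxyl group and is bonded to both C8 and C6. C6 bears an amino group and is doubly bonded to C7, which bears a hydroxyl group. C8 is the carbon of the imine group. The product is `[H]/N=[CH:8]\[CH:7](O)/[C:6](N)=[N:4]/O`.

B: Then C8 moves from N4 to C7?

A: Yes. C7-C8 forms and N4-C8 breaks. C6-C7 drops to a single bond, and N4-C6 rises to a double bond. C8 keeps its imine nitrogen throughout.

B: Where do the structures come from?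

A: The saddle point and the minima on both sides were optimised at B3LYP-D3(BJ)/def2-SVP in the gas phase. Every other level is a single point on those structures.

B: Then I have three questions. How high is the climb? How much does the value move when the level changes? What does the step release or cost from end to end?

A: One convention before any energy: unless something else is named, an energy here is an electronic energy at B3LYP-D3(BJ)/def2-SVP in the gas phase, and a barrier is counted from the minimum at the reactant end of the path.

B: Start with the shifts, and begin by leaving out the dispersion term.

A: In electronic energy in the gas phase, the change from B3LYP-D3(BJ)/def2-SVP to B3LYP/def2-SVP//B3LYP-D3(BJ)/def2-SVP moves the barrier, counted from the minimum at the reactant end of the path, by 0.1 kcal/mol, which counts as about the same.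

B: Now another level, with the other basis set.

A: In electronic energy in the gas phase, the change from B3LYP-D3(BJ)/def2-SVP to M06-2X/def2-TZVP//B3LYP-D3(BJ)/def2-SVP raises the barrier, counted from the minimum at the reactant end of the path, by 1.7 kcal/mol.

B: And the third one?

A: In electronic energy in the gas phase, the change from B3LYP-D3(BJ)/def2-SVP to ωB97M-V/def2-TZVP//B3LYP-D3(BJ)/def2-SVP moves the barrier, counted from the minimum at the reactant end of the path, by 0.0 kcal/mol, which counts as about the same.

B: Now the barriers themselves, in the same order of levels.

A: Keeping the structures of the saddle point and of the minima on both sides as B3LYP-D3(BJ)/def2-SVP gave them, the barrier in electronic energy above the minimum at the reactant end of the path in the gas phase is 40.6 kcal/mol at B3LYP-D3(BJ)/def2-SVP, 40.5 kcal/mol at B3LYP/def2-SVP, 42.3 kcal/mol at M06-2X/def2-TZVP and 40.6 kcal/mol at ωB97M-V/def2-TZVP.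

B: That leaves the energy from end to end. What is it at the level of the optimisation?

A: The calculation finds a reaction energy in electronic energy between the minima at the two ends of the path at B3LYP-D3(BJ)/def2-SVP in the gas phase that comes to -15.6 kcal/mol.

B: Without the dispersion term?

A: There the two minima give a reaction energy in electronic energy between the minima at the two ends of the path at B3LYP/def2-SVP//B3LYP-D3(BJ)/def2-SVP in the gas phase that comes to -16.1 kcal/mol.

B: And the two remaining levels?

A: One single point yields a reaction energy in electronic energy between the minima at the two ends of the path at M06-2X/def2-TZVP//B3LYP-D3(BJ)/def2-SVP in the gas phase that comes to -17.5 kcal/mol.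

B: The other?

A: It comes with a reaction energy in electronic energy between the minima at the two ends of the path at ωB97M-V/def2-TZVP//B3LYP-D3(BJ)/def2-SVP in the gas phase that comes to -19.5 kcal/mol.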